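`C=C[C:5]#[N+:8][O-:3].C[C:2]1=[CH:9]CCC1=O>>C=C[C:5]1=[N:8][O:3][C@H:9]2CCC(=O)[C@@:2]12C`

`C=C[C:5]#[N+:8][O-:3].CO[C:2]1=[CH:9]CCC1=O>>C=C[C:5]1=[N:8][O:3][C@@H:9]2CCC(=O)[C@:2]12OC`

Read from left to right, both reactions drawn here are of one class: each is a 1,3-dipolar cycloaddition of a nitrile oxide to an alkene.

The single change between the two structures lies on C2 of the cyclic ketone: the methyl member carries a methyl group there, and the methoxy member carries a methoxy group, bound to C2 through its oxygen. Everything else is common to the two reactions. The nitrile oxide has a vinyl group on C5, and C5 is triply bonded to N8. N8 is formally positive and is joined to O3, which is formally negative. Its partner is a five-membered ring ketone whose ring double bond runs from C2 to C9; C2 is bonded to the carbonyl carbon, and C9 bears one hydrogen. In each reaction two bonds form, C5-C2 and O3-C9, and none breaks as drawn. C5-N8 drops to a double bond, and C2-C9 drops to a single bond. The changed group stands directly on C2, an atom that receives a new bond. Each product is bicyclic: a new five-membered ring of C5, N8, O3, C9 and C2 is fused to the ketone ring at C2 and C9. The vinyl group remains on C5, and the carbonyl group remains intact.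

One set of geometries, from the gas phase, serves both media; the two barriers have the same kind of zero: the separated molecules; no lower barrier is named where the two lie within 1.0 kcal/mol; the barriers are given in electronic energy, all of them at B3LYP-D3(BJ)/def2-SVP.

In the gas phase the barrier is 7.8 kcal/mol for the methyl member and 10.0 kcal/mol for the methoxy member: the methyl member has the lower barrier, by 2.2 kcal/mol.

The methyl member comes to a barrier of 10.6 kcal/mol in a conductor-like polarizable continuum model of acetonitrile, the methoxy member to one of 13.1 kcal/mol; between the two lies a gap of 2.5 kcal/mol, the methyl member being the lower.

Set against the gas phase, the conductor-like model of acetonitrile moves the methyl member's barrier by +2.8 kcal/mol and the methoxy member's by +3.1 kcal/mol; with its sign, as the methoxy member's barrier less the methyl member's, the gap reads +2.2 kcal/mol and then +2.5 kcal/mol: a move of 0.3 kcal/mol.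

With 781 pairs of 884 reactions of this class counted, the sizes of the moves have these medians: 1.6 kcal/mol for a barrier, 0.3 kcal/mol for a gap; for eight of ten gaps the move is 0.7 kcal/mol or less; where the gap is called in the gas phase, in 445 pairs, the order holds in the conductor-like model of acetonitrile in 388, turns in 1 and is too close to call in 56; the count takes in this pair too.

As for a further pair of this class, the gap in the conductor-like model of acetonitrile is usually found within 0.7 kcal/mol of the gap in the gas phase; the barriers themselves move at least twice as far: 1.6 kcal/mol in the median against 0.3 kcal/mol; the 0.7 kcal/mol comes from the spread of the gaps' moves and says nothing of the error of the continuum model.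

Here the gap moves by 0.3 kcal/mol, which is within the allowance of 0.7 kcal/mol; and the order stands: the lower barrier is the methyl member's in the gas phase and in the conductor-like model of acetonitrile.

How often such an estimate holds was counted on some computed cases of the class; for further cases it may hold less often.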